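Let us stand at the board and read what sits on the reacting atoms in `CC(=O)N[c:1]1o[cH:3][cH:6][cH:5]1.COC(=O)[CH:7]=[O:4]>>COC(=O)[C@@H:7]1[C@@:1]2(NC(C)=O)O[C@H:3]([CH:6]=[CH:5]2)[O:4]1`. C1 belongs to a five-membered furan ring. It carries the acetamido group through nitrogen and is bonded to the ring oxygen and to C5. C3, at the other side of that ring oxygen, carries only hydrogen and is bonded to C6. Across from them we have a small molecule: C7 is an aldehyde carbon that bears the methoxycarbonyl group, and O4 is the aldehyde oxygen. Two bonds must form, C1-C7 and C3-O4. We can trace the rest on the drawing: C1-C5 and C6-C3 drop to single bonds, C5-C6 rises to a double bond and C7-O4 drops to a single bond. The ring oxygen stays in place, now bridging C1 and C3 in a bicyclic product.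

The step drawn here, read from left to right, is a hetero-Diels-Alder reaction of a diene with a heterodienophile.

What could we say from the drawing alone? The forecaster reasoned that the acetamido group would feed lone-pair density into the ring and raise its highest occupied orbital. It reasoned that the ester would make C7 a good electrophile. Both effects should ease the barrier, while the aromatic stabilization given up by the ring should work against it. For the overall energy, the forecaster judged that this same loss would limit the driving force. It also thought that a strong carbonyl pi bond would be given up, and that two new single bonds should still carry the step downhill.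

Now for the numbers: what follows is electronic energy at ωB97M-V/def2-TZVP on geometries from B3LYP-D3(BJ)/def2-SVP in the gas phase, with each barrier counted from the separated molecules, wherever nothing else is named. How high is the climb to the saddle point? The calculation finds a barrier that comes to 15.8 kcal/mol in electronic energy above the separated molecules at ωB97M-V/def2-TZVP//B3LYP-D3(BJ)/def2-SVP in the gas phase. The blind forecast of 17.0 kcal/mol for the barrier in electronic energy above the separated molecules at ωB97M-V/def2-TZVP//B3LYP-D3(BJ)/def2-SVP in the gas phase lies 1.2 kcal/mol over the calculated value and counts as a hit.

Next we hold the structures still and change only the method. With the saddle point and the minima on both sides kept as optimised at B3LYP-D3(BJ)/def2-SVP, the barrier in electronic energy above the separated molecules in the gas phase comes to 13.5 kcal/mol at B3LYP-D3(BJ)/def2-SVP, 9.7 kcal/mol at PBE0-D3(BJ)/def2-SVP, 17.9 kcal/mol at ωB97X-D/6-311+G(d,p), 15.2 kcal/mol at ωB97X-D/def2-SVP and 15.8 kcal/mol at ωB97M-V/def2-TZVP. Taking the comparisons one at a time, going from B3LYP-D3(BJ)/def2-SVP to PBE0-D3(BJ)/def2-SVP//B3LYP-D3(BJ)/def2-SVP, in electronic energy in the gas phase, lowers the barrier, counted from the separated molecules, by 3.8 kcal/mol. Next, going from B3LYP-D3(BJ)/def2-SVP to ωB97X-D/def2-SVP//B3LYP-D3(BJ)/def2-SVP, in electronic energy in the gas phase, raises the barrier, counted from the separated molecules, by 1.7 kcal/mol. Likewise, going from B3LYP-D3(BJ)/def2-SVP to ωB97X-D/6-311+G(d,p)//B3LYP-D3(BJ)/def2-SVP, in electronic energy in the gas phase, raises the barrier, counted from the separated molecules, by 4.4 kcal/mol.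

We turn now to the surroundings. At B3LYP-D3(BJ)/def2-SVP, in electronic energy, a conductor-like polarizable continuum model of acetonitrile in place of the gas phase moves the barrier, counted from the separated molecules, by 0.4 kcal/mol: the two values count as about the same, and at B3LYP-D3(BJ)/def2-SVP, in electronic energy, the SMD (solvation model based on density) continuum model of acetonitrile in place of the gas phase moves the barrier, counted from the separated molecules, by 0.6 kcal/mol: the two values count as about the same. Then comes the second solvent. At B3LYP-D3(BJ)/def2-SVP, in electronic energy, a conductor-like polarizable continuum model of toluene in place of the gas phase moves the barrier, counted from the separated molecules, by 0.3 kcal/mol: the two values count as about the same, and at B3LYP-D3(BJ)/def2-SVP, in electronic energy, the SMD (solvation model based on density) continuum model of toluene in place of the gas phase moves the barrier, counted from the separated molecules, by 0.9 kcal/mol: the two values count as about the same.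

Where does the step lead? The path has a reaction energy of 2.2 kcal/mol in electronic energy between the minima at the two ends of the path at ωB97M-V/def2-TZVP//B3LYP-D3(BJ)/def2-SVP in the gas phase. The same two minima show a reaction energy of 10.3 kcal/mol in electronic energy between the minima at the two ends of the path at B3LYP-D3(BJ)/def2-SVP in the gas phase. The step has a reaction energy of -4.5 kcal/mol in electronic energy between the separate, relaxed molecules of the two sides at ωB97M-V/def2-TZVP//B3LYP-D3(BJ)/def2-SVP in the gas phase. The blind forecast of -9.0 kcal/mol for the reaction energy in electronic energy between the separate, relaxed molecules of the two sides at ωB97M-V/def2-TZVP//B3LYP-D3(BJ)/def2-SVP in the gas phase lies 4.5 kcal/mol under the calculated value.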